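Reading the step as drawn, `FC(F)(F)/[C:2]([CH:7]=[CH2:4])=[CH:9]\COC/[CH:5]=[CH:8]/C(F)(F)F>>FC(F)(F)[C:2]1=[CH:7][CH2:4][C@H:8](C(F)(F)F)[C@H:5]2COC[C@H:9]12`, I see a trifluoromethyl group on C2 and another on C8, with one hydrogen each on C7, C9 and C5, and C4 as a methylene end.

As drawn, from left to right, this step is an intramolecular Diels-Alder reaction.

The reactant is one open chain. Its conjugated part runs C4, C7, C2, C9: the double bond C4-C7, then the single bond C7-C2, then the double bond C2-C9. C9 carries a methylene group bonded to the ether oxygen, and a further methylene group links that oxygen to C5. This tether of three atoms joins C9 to the separate double bond C8-C5. Across C2-C9, the trifluoromethyl group on C2 is cis to the tether as drawn. Across C8-C5, the trifluoromethyl group on C8 is trans to it.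

The product is a fused bicycle: a six-membered carbocycle and a five-membered ring holding the oxygen. Two bonds form: C4-C8 and C9-C5. The carbocycle runs C2, C7, C4, C8, C5, C9. The five-membered ring is C9, C5, the two methylene carbons of the tether and the oxygen, with C9-C5 as the fusion bond. C4-C7 drops to a single bond, as do C2-C9 and C8-C5. C7-C2 rises to a double bond. C4 is a ring methylene group bonded to C8. C8, C5 and C9 are stereocentres in the drawn product, each with one hydrogen.

The comparison is of electronic energies in the gas phase; by reaction energy is meant the difference between the reactant and the product, each at its lowest located minimum; only the level of the energy changes: the geometries are those of B3LYP-D3(BJ)/def2-SVP.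

This step's reaction energy reads -37.1 kcal/mol at B3LYP/def2-SVP and -43.2 kcal/mol at B3LYP-D3(BJ)/def2-SVP; the shift is -6.1 kcal/mol.

Among the 360 steps counted for this class, the shift has a median of -5.7 kcal/mol, eight of ten from -7.7 kcal/mol to -2.5 kcal/mol; this step is among those counted and lies inside that span.

For a further step in this class, take 5.7 kcal/mol off the value at B3LYP/def2-SVP, and the result estimates its reaction energy at B3LYP-D3(BJ)/def2-SVP, usually to within 3.2 kcal/mol (how far the span above reaches from its median); it is the shift's spread that the margin measures: how near either level comes to the true value is another matter.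

Worked on this step, -37.1 kcal/mol less 5.7 kcal/mol makes -42.8 kcal/mol; the calculation at B3LYP-D3(BJ)/def2-SVP has -43.2 kcal/mol; 0.4 kcal/mol apart, inside the margin.

How often such an estimate holds was counted on some computed cases of the class; for further cases it may hold less often.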